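Two groups flank the reacting atoms in `N[CH2:1][N:7]=[CH2:8]>>N[CH:1]=[N+:7]=[CH-:8].[H][H]`: an amino group sits on C1, next to N7, and C8 is the methylene end of the carbon-nitrogen double bond at N7. What changes in this step is this: a hydrogen-hydrogen bond forms, two carbon-hydrogen bonds break and a carbon-nitrogen single bond becomes a double bond; the class of this step holds steps that start from one molecule, taken from two public data sets and computed anew, that share one pattern of such changes with it. Membership goes by the changing bonds and by which of them share an atom, not by what else the molecule bears; the largest member has 7 non-hydrogen atoms. The reactant is a single open chain of four non-hydrogen atoms: the amino nitrogen, C1, N7 and C8. It is an imine with no formal charge, with N7 double-bonded to C8 and single-bonded to C1. C1 is a methylene carbon: it carries two hydrogens, H1 and one other, beside the amino group and N7. C8 also carries two hydrogens, H8 and one other, and N7 is its one non-hydrogen neighbour. N7 bears no hydrogen, and it links the two carbons that each give up a hydrogen. C1-H1 breaks on one side of N7 and C8-H8 breaks on the other. H8-H1 forms between these two hydrogens, and this new bond makes up the second product, dihydrogen, a molecule of its own. In the organic product C1-N7 rises to a double bond: N7 is drawn with two double bonds and a formal positive charge, C1 bears one hydrogen and the amino group, and C8 bears one hydrogen and a formal negative charge. The two barriers told here count from the minimum at the reactant end of the path; in this class one molecule passes through the saddle point; all at B3LYP-D3(BJ)/def2-SVP, geometries and harmonic frequencies too, as an ideal gas at 298.15 K and 1 atm. To the electronic barrier are added the changes in zero-point energy and thermal enthalpy and the entropy term, which is minus the temperature times the change in entropy. This step has an electronic barrier of 62.4 kcal/mol; in free energy it stands at 57.0 kcal/mol: a correction of -5.4 kcal/mol. Counted over 40 of the class's steps, the correction has a median of -5.8 kcal/mol; the middle four fifths reach from -6.7 kcal/mol to -4.6 kcal/mol; the step told here lies inside that range. The rule to carry over: electronic barrier less 5.8 kcal/mol gives the barrier in free energy, within 1.2 kcal/mol for at least four in five counted steps. Applied here the rule yields 56.6 kcal/mol, the calculation 57.0 kcal/mol; that leaves 0.4 kcal/mol, which is inside the margin. With the geometries unchanged, a better level, ωB97M-V/def2-TZVP, gives this step an electronic barrier of 70.9 kcal/mol.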